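On seeing the two structures, the forecaster thought of a dipolar addition in which the three-nitrogen unit of one molecule would span the carbon-carbon double bond of the other. Partner A is `N#Cc1ccc([N:4]=[N+:3]=[N-:1])cc1`, which bears N1, N3 and N4, and partner B is `C/[CH:5]=[CH:6]/C=O`, which bears C5 and C6. As drawn, N4 carries the ring with the cyano group, N1 is the free end of the nitrogen chain, C5 carries the methyl group and C6 carries the aldehyde group. The product `C[C@H:5]1[C@H:6](C=O)[N:1]=[N:3][N:4]1c1ccc(C#N)cc1` contains a ring of five atoms made of N1, N3, N4, C5 and C6. Two bonds are new in it, N4-C5 forms and N1-C6 forms.

The forecaster reasoned that the aldehyde group should polarise the double bond and that the cyano group should deplete the terminal nitrogen. It reasoned, mistakenly, that the best orbital overlap would pair the substituted nitrogen with the carbon next to the aldehyde, and that this pairing would suit the given bonding pattern poorly (the best overlap in fact pairs N4 with C5, as in the drawn product). The two new bonds were therefore expected to differ in length at the saddle point. The forecaster judged N4 to be the nucleophilic end of the nitrogen chain, so its bond to C5 should be the tighter of the two. The forecaster argued that negative charge arising on C6 could spread into the aldehyde group. The bond from N1 to C6 was expected to stay longer, since the forecaster pictured N1 as a weak nucleophile. Both molecules are neutral, and the forecaster thought that such additions would need heating; the barrier guessed from this was counted from the encounter complex. The saddle point was expected to lie centrally between the two ends of the path.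

Now the computed geometry. In the optimised saddle point the reacting atoms form a ring of five atoms, the aldehyde carbonyl group is s-cis to the reacting C5-C6 double bond, and the structure has a single imaginary frequency of 349i cm-1. The bond from the substituted nitrogen comes out with an N4-C5 distance of 2.10 Å at the transition state. The forecast of 2.10 Å for N4-C5 was exactly right, which counts as a hit. The other contact, at the free end of the chain, shows an N1-C6 distance of 2.20 Å. For this second distance, the forecast of 2.40 Å for N1-C6 was 0.20 Å too long. In the finished ring the calculation has an N4-C5 distance of 1.47 Å at the product end of the path and an N1-C6 distance of 1.49 Å.

The next question is how high the saddle point lies. In what comes next, energies are given in electronic energy at ωB97M-V/def2-TZVP//B3LYP-D3(BJ)/def2-SVP in the gas phase, unless something else is named, and a barrier is counted from the complex of the two partners. Counted in another way, the energy splits into parts: the 20.3 kcal/mol of electronic energy to distort partner A, the 8.3 kcal/mol of electronic energy to distort partner B and the electronic interaction energy of -16.6 kcal/mol between them add up to the barrier of 12.0 kcal/mol in electronic energy above the separated molecules at B3LYP-D3(BJ)/def2-SVP in the gas phase. The climb itself comes out as a 22.4 kcal/mol barrier in electronic energy above the complex of the two partners at ωB97M-V/def2-TZVP//B3LYP-D3(BJ)/def2-SVP in the gas phase. The blind forecast of 21.0 kcal/mol for the barrier in electronic energy above the complex of the two partners at ωB97M-V/def2-TZVP//B3LYP-D3(BJ)/def2-SVP in the gas phase was 1.4 kcal/mol too low, which counts as a hit. Beyond the saddle point the ring closes with a -23.4 kcal/mol reaction energy in electronic energy between the minima at the two ends of the path at ωB97M-V/def2-TZVP//B3LYP-D3(BJ)/def2-SVP in the gas phase.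

What remains is how far the bonding has changed at the saddle point. For this measure, the charges are IAO charges and the bond orders are of Wiberg's kind, in the IAO basis, at B3LYP-D3(BJ)/def2-SVP. The analysis finds that N4-C5 stands at 37% of its change in bond order at the transition state and that N1-C6 stands at 33% of its change in bond order. Within the old framework it shows C5-C6 with a bond order of 1.44 and N4-N3 with a bond order of 1.38. Concerning the place of the saddle point along the path, the blind forecast that the transition state would be central does not hold: the saddle point is early.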